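`COC(=O)[CH:2]=[N+:6]=[N-:4].C[C:7]#[C:3]c1cccnc1`

Notes for later. The ring to keep in view has five atoms: C2, N6, N4, C7 and C3, read round in that order in the drawn product. The step as drawn: `COC(=O)[CH:2]=[N+:6]=[N-:4].C[C:7]#[C:3]c1cccnc1>>COC(=O)[C@H:2]1[N:6]=[N:4][C:7](C)=[C:3]1c1cccnc1`. The step drawn here, read from left to right, is a 1,3-dipolar cycloaddition of a diazo compound to an alkyne.

Left-hand structures, one at a time. In `COC(=O)[CH:2]=[N+:6]=[N-:4]`, C2 carries one hydrogen and the methyl ester group and is double-bonded to N6; N6 has the formal plus charge, and N4, at the end of the chain, has the formal minus charge. The other partner, `C[C:7]#[C:3]c1cccnc1`, is an alkyne: C7 carries a methyl group and C3 carries a pyridine ring.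

Getting from left to right takes two new bonds: C2-C3 closes one side of the ring and N4-C7 closes the other. C2 and N4 are the two ends of the diazo chain, and C3 and C7 are the two alkyne carbons, so the methyl group stays on a ring carbon next to N4 and the pyridine ring stays on a ring carbon next to C2. C2-N6 is drawn double on the left and single on the right. C3-C7 is drawn triple on the left and double on the right.

Now the path. The path has a single stage. For all the numbers below, unless something else is named, an energy here is an electronic energy at B3LYP-D3(BJ)/def2-SVP in the gas phase and a barrier is counted from the complex of the two partners. Also, bond orders are Wiberg bond orders in the IAO basis.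

The pairs to watch are C2 with C3 and N4 with C7. In the calculation, at 2% of the stretch of the path in which the bonds change, the electronic energy at B3LYP-D3(BJ)/def2-SVP in the gas phase is 15.2 kcal/mol above the complex of the two partners, with C2-C3 at 2.63 Å (bond order 0.05), N4-C7 at 2.50 Å (0.06).

Where does the transition state lie? 35% of the stretch of the path in which the bonds change lies before the transition state.

How high is that saddle point? The climb to it comes out as a 24.9 kcal/mol barrier above the complex of the two partners, in electronic energy at B3LYP-D3(BJ)/def2-SVP in the gas phase. A second level gives a 27.1 kcal/mol barrier above the complex of the two partners, in electronic energy at ωB97M-V/def2-TZVP//B3LYP-D3(BJ)/def2-SVP in the gas phase.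

How far have the two forming bonds come at the transition state? At the transition state the two forming bonds stand, on average, at 29% of their change in bond order; under 40% counts as early and over 60% as late, so it is early; the per cent of the stretch measures something else, the place on the way.

Back to C2-C3 and N4-C7: on the computed path, at 51% of the stretch of the path in which the bonds change, the electronic energy at B3LYP-D3(BJ)/def2-SVP in the gas phase is 20.6 kcal/mol above the complex of the two partners, with C2-C3 at 2.09 Å (bond order 0.51), N4-C7 at 1.98 Å (0.55). From the point at 51% of that stretch the energy has 55.7 kcal/mol yet to fall to the minimum at the product end of the path. For the whole step the calculation has a reaction energy of -35.1 kcal/mol between the minima at the two ends of the path, in electronic energy at B3LYP-D3(BJ)/def2-SVP in the gas phase.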